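Student: In `C[C:5]1=[CH:2]C[N:3]([C:7](N)=O)[NH:1]1>>C[C:5]1=[NH+:1][N-:3]C[C@H:2]1[C:7](N)=O`, how does the carbamoyl group get from nitrogen to carbon, and what does the trip cost?

Tutor: Start with the ring of atoms in which the bonds change. It has four members: C7, N3, N1 and C5 do not make it up; trace it instead through the two bonds that are made and lost. C7 is the carbonyl carbon of the carbamoyl group. In the reactant `C[C:5]1=[CH:2]C[N:3]([C:7](N)=O)[NH:1]1` it hangs on N3, one of the two ring nitrogens. In the product `C[C:5]1=[NH+:1][N-:3]C[C@H:2]1[C:7](N)=O` it hangs on C2, the ring carbon that carried the double bond to C5. Between N3 and C2 lies one methylene carbon of the five-membered ring. So C7, N3, that methylene carbon and C2 close the ring of four atoms at the transition state.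

Now list what has to happen. N3-C7 breaks. C7-C2 forms. In the drawings, C5-C2 drops to a single bond, and N1-C5 rises to a double bond. N1 then carries a positive formal charge and N3 a negative one, and C2 becomes a stereocentre.

That leaves three questions. Where do the atoms stand at the middle and at the end of the change? Where does the transition state lie? How high is the barrier?

Two conventions are needed. For the energies, energies are given in electronic energy at B3LYP-D3(BJ)/def2-SVP in the gas phase, unless something else is named, and a barrier is counted from the minimum at the reactant end of the path. For the bonds, charges are IAO charges and bond orders are Wiberg bond orders in the IAO basis.

Look at the migrating carbon C7 and its two partners in mid-journey. The calculation gives this much: 49% into the stretch of the path in which the bonds change, the electronic energy at B3LYP-D3(BJ)/def2-SVP in the gas phase stands at 46.1 kcal/mol above the minimum at the reactant end of the path; C7-C2 is 2.40 Å long (bond order 0.14), N3-C7 is 1.98 Å long (0.57).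

Where on this stretch is the top? According to the calculation, the transition state comes at 67% of the stretch of the path in which the bonds change. As for its character, judged by how far the bond changes have come, the transition state is central. How do the two bonds to C7 compare there? In the calculation, N3-C7 is further along than C7-C2 at the transition state. Is there a resting place along the way? The calculation finds that the path runs in one stage.

Next, look at the same two distances close to the product end, where C7 has its new partner. There, 97% into the stretch of the path in which the bonds change, the electronic energy at B3LYP-D3(BJ)/def2-SVP in the gas phase stands at 34.8 kcal/mol above the minimum at the reactant end of the path; C7-C2 is 1.67 Å long (bond order 0.83), N3-C7 is 2.56 Å long (0.05).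

The remaining question is the height of the top itself. For the path we have followed, the calculation gives a barrier of 54.1 kcal/mol in electronic energy above the minimum at the reactant end of the path at B3LYP-D3(BJ)/def2-SVP in the gas phase. On the same geometries, a second calculation gives a barrier of 56.8 kcal/mol in electronic energy above the minimum at the reactant end of the path at ωB97M-V/def2-TZVP//B3LYP-D3(BJ)/def2-SVP in the gas phase.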